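In the reactant `N/[C:3](O)=[C:8](\N)[CH2:1][C:6](=O)O`, the double bond C3-C8 carries three heteroatom groups: an amino and a hydroxyl group on C3, and an amino group on C8. C8 is also joined to the methylene carbon C1, and C1 holds the carboxyl carbon C6. In the product `N[C:3](O)([C:6](=O)O)[C:8](N)=[CH2:1]`, the carboxyl group stands on C3 beside the amino and hydroxyl groups, and C1 has become a terminal methylene end. The carboxyl group thus moves across the three-carbon chain made of C1, C8 and C3. C6-C3 forms, C1-C6 breaks, C1-C8 rises to a double bond, and C3-C8 drops to a single bond. At the saddle point the reacting atoms form a ring of four atoms.

From the structures alone, a forecaster expected a shift of this kind to lack a smooth orbital pathway. The forecaster reasoned that the heteroatom groups would let the carbon chain carry positive charge, while the carboxyl group could leave as an anion-like fragment. It therefore expected C1-C6 to stretch first and C6-C3 to close only afterwards, both within a single saddle and without a hidden intermediate. The forecaster judged that the reactant should be the better stabilised end, so that the step would be uphill and the transition state late. A forced migration of a carbon group was expected to cost a large barrier even with polar help.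

Two conventions are needed to follow the computed path. On the energies, what follows is electronic energy at B3LYP-D3(BJ)/def2-SVP in the gas phase wherever nothing else is named, with each barrier counted from the minimum at the reactant end of the path. On the bonding, by bond order is meant the Wiberg bond order in the IAO basis, by charge the IAO charge.

The place to look at the start is the distance between the carboxyl carbon and its destination, set beside the bond that still holds it to the methylene carbon. In the calculation, 1% into the stretch of the path in which the bonds change, the electronic energy at B3LYP-D3(BJ)/def2-SVP in the gas phase stands at 27.0 kcal/mol above the minimum at the reactant end of the path; C6-C3 is 2.41 Å long (bond order 0.09), C1-C6 is 1.52 Å long (0.96).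

What to look at next is the top of the profile, where the same two bonds can be read side by side. There, 57% into that stretch the energy stands at 53.7 kcal/mol; C6-C3 is 1.68 Å long (bond order 0.71), C1-C6 is 1.70 Å long (0.72). This is the saddle point itself: the transition state comes at 57% of the stretch of the path in which the bonds change. Regarding its position, the blind forecast that the transition state would be late does not hold: judged by how far the bond changes have come, the transition state is central.

How are the two changes distributed along the path? For the new bond, C6-C3 reaches half of its change at 42% of the stretch of the path in which the bonds change. For the old one, C1-C6 reaches half of its change at 69% of that stretch. As to the sequence, the blind forecast that C1-C6 would change before C6-C3 along the path does not hold: along the path C1-C6 lags behind C6-C3. The forecast that the path would run in one stage holds: the path has a single stage.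

There remains the height of the climb. The path's own level yields a barrier of 53.7 kcal/mol in electronic energy above the minimum at the reactant end of the path at B3LYP-D3(BJ)/def2-SVP in the gas phase. A single-point evaluation on the same geometries returns a barrier of 51.3 kcal/mol in electronic energy above the minimum at the reactant end of the path at ωB97M-V/def2-TZVP//B3LYP-D3(BJ)/def2-SVP in the gas phase. On the height, the blind forecast of 41.0 kcal/mol for the barrier in electronic energy above the minimum at the reactant end of the path at B3LYP-D3(BJ)/def2-SVP in the gas phase was 12.7 kcal/mol too low.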